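What the forecaster could see: the structures, the bonds that change, the level, the medium and the question asked. What it could not see: any number of the calculation. The step as drawn is `F/[CH:4]=[CH:6]/COC/[CH:5]=[CH:7]/[C:8](Cl)=[CH2:9]>>F[C@H:4]1[CH2:9][C:8](Cl)=[CH:7][C@H:5]2COC[C@@H:6]21`. The step drawn here, read from left to right, is an intramolecular Diels-Alder reaction.

Reading the drawing first. The diene unit runs from C5 through C7 and C8 to C9, and the dienophile is the C4-C6 double bond. A fluorine stands on C4 and a chlorine on C8. An ether chain of three atoms links C5 to C6, with the oxygen in its middle. C9-C4 forms and C5-C6 forms. C8-C7 rises to a double bond, while C9-C8, C7-C5 and C4-C6 each drop to a single bond. The product is a six-membered carbocycle fused to a five-membered ring that holds the oxygen. The path in these notes has a trans ring fusion.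

Now the forecast, from those structures alone. The forecaster judged that the fluorine on C4 would do little for the dienophile and that the chlorine on C8 would activate only mildly. It reasoned that the tether would give an entropic advantage but would also impose a geometric cost, and that this cost should be larger for the trans fusion. The forecaster expected a barrier slightly above that of an intermolecular case with similar substituents. The forecaster reasoned that C5-C6 should be the shorter forming bond because the short tether would hold its two carbons close. C9-C4 should trail it, since those two atoms would sit farther apart. The forecaster expected a central transition state, neither reactant-like nor product-like.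

On to the calculation, starting with the climb. The setting, unless another is named: free energy (low modes after Grimme, 1 atm), PBE0-D3(BJ)/def2-SVP//B3LYP-D3(BJ)/def2-SVP, the gas phase, with a barrier measured from the reactant at its lowest located minimum. The barrier in free energy (low modes after Grimme, 1 atm) above the reactant at its lowest located minimum in the gas phase, always with the saddle point and the minima on both sides as optimised at B3LYP-D3(BJ)/def2-SVP, comes to 29.7 kcal/mol at B3LYP-D3(BJ)/def2-SVP, 31.3 kcal/mol at M06-2X/6-31G(d), 33.7 kcal/mol at M06-2X/def2-TZVP, 33.8 kcal/mol at ωB97M-V/def2-TZVP and 27.8 kcal/mol at PBE0-D3(BJ)/def2-SVP. The blind forecast of 30.0 kcal/mol for the barrier in free energy (low modes after Grimme, 1 atm) above the reactant at its lowest located minimum at PBE0-D3(BJ)/def2-SVP//B3LYP-D3(BJ)/def2-SVP in the gas phase proved 2.2 kcal/mol too high.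

For the whole step the calculation gives a -38.8 kcal/mol reaction energy at PBE0-D3(BJ)/def2-SVP//B3LYP-D3(BJ)/def2-SVP in the gas phase, in free energy (low modes after Grimme, 1 atm), between the reactant and the product, each at its lowest located minimum.

Next, the medium. At B3LYP-D3(BJ)/def2-SVP, in electronic energy, the SMD (solvation model based on density) continuum model of acetonitrile in place of the gas phase lowers the barrier, counted from the reactant at its lowest located minimum, by 1.6 kcal/mol. At B3LYP-D3(BJ)/def2-SVP, in electronic energy, the SMD (solvation model based on density) continuum model of toluene in place of the gas phase moves the barrier, counted from the reactant at its lowest located minimum, by 0.8 kcal/mol: the two values count as about the same.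

Now the saddle point itself. The optimised structure has a single imaginary frequency of 496i cm-1. Which bonds carry that mode? C9-C4 makes up 61% of the stretching of the two forming bonds in the imaginary mode, and C5-C6 makes up 39% of the stretching of the two forming bonds in the imaginary mode.

Then the distances, one new bond at a time. At the fluorine-bearing carbon the geometry has C9-C4 measuring 2.31 Å at the transition state, against C9-C4 measuring 1.54 Å at the product end of the path. The blind forecast of 2.32 Å for C9-C4 at the transition state proved 0.01 Å too long, which counts as a hit.

The bond that closes the ring with the tether comes with C5-C6 measuring 2.19 Å, against C5-C6 measuring 1.53 Å at the product end of the path. The blind forecast of 2.20 Å for C5-C6 at the transition state proved 0.01 Å too long, which counts as a hit.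

What remains is the look of the transition state. Charges are IAO charges and bond orders are Wiberg bond orders in the IAO basis, at B3LYP-D3(BJ)/def2-SVP. The path runs in one stage, and along the path C9-C4 and C5-C6 change together. The bond order of C9-C4 at the transition state, 0.33, and that of C5-C6, 0.33, are about the same. Of the bonds present from the start, the same point has a bond order of 1.33 for C8-C7 at the transition state and a bond order of 1.49 for C7-C5. On average the two forming bonds stand at 34% of their change in bond order. The blind forecast that the transition state would be central does not hold: the saddle point is early. For steps of this kind the more reliable ωB97M-V/def2-TZVP puts the reaction energy about 7 kcal/mol higher than PBE0-D3(BJ)/def2-SVP does, which would make it about -32 kcal/mol in free energy for this step.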